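A: In `C(=O)(N1CCN(CC1)C(=O)N1[C@@H]([C@H](C1=O)CC1CCNCC1)[C:3]([O-:9])=O)[C@@H]1CCC(=O)N1.[CH2:5]([Br:7])c1ccc(cc1)F>>C1(=O)[C@H](CC2CCNCC2)[C@@H]([C:3](=O)[O:9][CH2:5]c2ccc(cc2)F)N1C(N1CCN(C(=O)[C@H]2NC(=O)CC2)CC1)=O.[Br-:7]` O9 of the substrate is a carboxylate oxygen on C3, and C3 is bonded to a carbon of the four-membered lactam ring. C5 of the fluorobenzyl bromide is a benzylic methylene carbon that bears Br7 and a para-fluorophenyl ring.

B: Which bonds change?

A: O9-C5 forms and C5-Br7 breaks. The drawing shows a displacement of halide from an alkyl halide by a carboxylate.

B: What should one expect from the structures alone?

A: The forecaster reasoned that the ring's pi system would help C5 in the transition state and lower the barrier. It thought the carboxylate would be a moderate nucleophile, since two oxygens share its charge. The forecaster argued that the nearby acyl groups should make it slightly less nucleophilic. It assumed that the N-H groups of the substrate would fold onto the carboxylate, and that O9 would give up part of that stabilisation at the saddle point.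

B: And the geometry?

A: The forecaster expected a clearly exothermic step and a fairly early transition state. It pictured O9-C5 as well beyond a normal single bond and C5-Br7 as stretched from its usual length.

B: What does the optimised structure have?

A: The saddle point shows O9-C5 of length 2.02 Å and C5-Br7 at 2.49 Å at the saddle point. Beside these stand a C5-Br7 distance of 1.98 Å at the path's reactant end and an O9-C5 distance of 1.47 Å at the product end. For the forming bond, the blind guess of 2.03 Å for O9-C5 in the transition state ended up 0.01 Å too long. The guess of 2.33 Å for C5-Br7 came out 0.16 Å too short.

B: How far have the bonds changed at that point?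

A: The charges and the Wiberg bond orders come from GFN2-xTB. The computation gives an O9-C5 bond order of 0.30 in the transition structure, a C5-Br7 bond order of 0.49 and a C3-O9 bond order of 1.41.

B: Which partner gives electrons?

A: The substrate has given up charge at the transition state, and the fluorobenzyl bromide has taken up charge at the saddle point.

B: How high is the barrier?

A: Behind both geometries and energies stands the neural network potential OrbMol v2. Gas-phase electronic energy is meant, counted from the two partners' complex, unless noted. The step has a barrier of 14.6 kcal/mol. The blind guess of 13.0 kcal/mol for the barrier came out 1.6 kcal/mol too low. One initial conformer lies behind the barrier. The potential imitates ωB97M-V/def2-TZVPD.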